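The bonds to be made and broken are read by their atom labels from the drawn reaction, `c1ccc([N-:9][N+:5]#[CH:7])cc1.C[C:1]#[C:3]c1ccoc1>>C[c:1]1[n:9](-c2ccccc2)[n:5][cH:7][c:3]1-c1ccoc1`. As drawn, from left to right, this step is a 1,3-dipolar cycloaddition of a nitrile imine to an alkyne. Two new bonds are needed, C7-C3 and N9-C1, and no bond breaks as drawn. The left side holds two separate molecules, each neutral overall. The nitrile imine `[CH:7]#[N+:5][N-:9]c1ccccc1` is built on a chain of three atoms, N9, N5 and C7. N9 carries a phenyl group and the formal negative charge; N5 carries the formal positive charge and no substituent; C7 carries one hydrogen and is triply bonded to N5. The alkyne `C[C:1]#[C:3]c1ccoc1` has its triple bond between C1 and C3. C1 carries a methyl group, and C3 carries a furan ring, attached through a ring carbon that is not bonded to the ring oxygen. The right side is one molecule, the pyrazole `C[c:1]1[c:3](-c2ccoc2)[cH:7][n:5][n:9]1-c1ccccc1`, with no formal charge on any atom. Its new five-membered ring consists of C1, N9, N5, C7 and C3: the nitrile imine contributes three ring atoms and the alkyne contributes two. The new bond N9-C1 joins the phenyl-bearing nitrogen to the methyl-bearing carbon, and the new bond C7-C3 joins the hydrogen-bearing carbon to the furan-bearing carbon. C7-N5 and C3-C1, each triple on the left side, are double bonds in a Kekulé drawing of the product. Each reaction energy is taken between the separate, relaxed molecules of the two sides; only the level of the energy changes: the geometries are those of B3LYP-D3(BJ)/def2-SVP; all energies are electronic energies in the gas phase. This step's reaction energy reads -102.5 kcal/mol at M06-2X/def2-TZVP and -107.3 kcal/mol at ωB97M-V/def2-TZVP; that is a shift of -4.8 kcal/mol. Over 384 counted steps of this class, the median shift is -4.0 kcal/mol and eight of ten fall between -5.1 kcal/mol and -3.1 kcal/mol; among those counted, this step lies inside that span. For a further step in this class, take 4.0 kcal/mol off the value at M06-2X/def2-TZVP, and the result estimates its reaction energy at ωB97M-V/def2-TZVP, allowing 1.1 kcal/mol, that span's farthest reach from its median; that margin is on the change of level alone. For this step the rule yields -102.5 kcal/mol less 4.0 kcal/mol, that is -106.5 kcal/mol; the calculation at ωB97M-V/def2-TZVP has -107.3 kcal/mol, 0.8 kcal/mol away, inside the margin.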